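`C[CH2:5]O[C:7](CO)=[O:8]`

Let us draw the ring of atoms in which the bonds change. It has four members: C5, H5, O8 and C7. In the reactant `C[CH2:5]O[C:7](CO)=[O:8]` the carbon C5 carries H5 and is tied through the ester oxygen to the carbonyl carbon C7, which bears O8. In the product `C[C@H:5]1O[C@@:7]1(CO)[OH:8]` a three-membered ring of C5, the ester oxygen and C7 stands in the drawing, and O8 has become a hydroxyl oxygen.

We read the bookkeeping off the two drawings. C5-H5 breaks. O8-H5 forms. C5-C7 forms, and this new bond closes the small ring. C7-O8 drops to a single bond. The whole event is `C[CH2:5]O[C:7](CO)=[O:8]>>C[C@H:5]1O[C@@:7]1(CO)[OH:8]`.

What is open? Where on the path does the transition state lie? Do the hydrogen shift and the carbon-carbon closure go together, or one after the other? How high is the climb?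

Two conventions go on the board so that the quantities have a meaning. For the energies, the level is B3LYP-D3(BJ)/def2-SVP in the gas phase and the energies are given in electronic energy, unless something else is named; a barrier is counted from the minimum at the reactant end of the path. For the bonds, by bond order is meant the Wiberg bond order in the IAO basis, by charge the IAO charge.

Now we walk from the reactant end. We stop where H5 stands between its two partners, and we look at the two distances to H5 and at the gap between the two carbons: at 26% of the stretch of the path in which the bonds change the electronic energy at B3LYP-D3(BJ)/def2-SVP in the gas phase is 82.7 kcal/mol above the minimum at the reactant end of the path, with C5-C7 at 2.18 Å (bond order 0.03), O8-H5 at 1.14 Å (0.47), C5-H5 at 1.73 Å (0.40).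

With that on the board we ask about the sequence. For the hydrogen, along the path C5-H5 and O8-H5 change together. For the ring closure, along the path C5-C7 lags behind O8-H5.

Next we want the top of the path. As for its place, the transition state comes at 51% of the stretch of the path in which the bonds change. The climb to it comes out in the calculation as a barrier in electronic energy above the minimum at the reactant end of the path at B3LYP-D3(BJ)/def2-SVP in the gas phase that comes to 93.4 kcal/mol. A second energy evaluation on the same geometries yields a barrier in electronic energy above the minimum at the reactant end of the path at ωB97M-V/def2-TZVP//B3LYP-D3(BJ)/def2-SVP in the gas phase that comes to 93.6 kcal/mol.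

What remains beyond the top is the carbon-carbon distance. We keep our eyes on C5 and C7 and on the new hydroxyl group, and we go to the product end of the stretch, where at 99% of the stretch of the path in which the bonds change the electronic energy at B3LYP-D3(BJ)/def2-SVP in the gas phase is 79.1 kcal/mol above the minimum at the reactant end of the path, with C5-C7 at 1.79 Å (bond order 0.80), O8-H5 at 0.96 Å (0.84), C5-H5 at 2.44 Å (0.00).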